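In `CC(=O)[N-:8][N+:5](C)=[CH2:4].C[C:2]#[C:6]C=O>>CC(=O)[N:8]1[N:5](C)[CH2:4][C:6](C=O)=[C:2]1C`, the bonds to be made are C4-C6 and N8-C2, and the bonds that each give up one bond order are C4-N5 and C6-C2. As drawn, from left to right, this step is a 1,3-dipolar cycloaddition of an azomethine imine to an alkyne. The azomethine imine `[CH2:4]=[N+:5](C)[N-:8]C(C)=O` is an open chain of three heavy atoms, C4, N5 and N8. C4 is a methylene end, doubly bonded to N5. N5 carries the positive formal charge and a methyl group, and a single bond links it to N8. N8 carries the negative formal charge and an acetyl group, attached through the carbonyl carbon. In the alkyne `C[C:2]#[C:6]C=O` a triple bond joins C2 and C6, C2 bears a methyl group, and C6 bears a formyl group. The labels fix the orientation of the two partners. C4-C6 forms between the methylene end and the alkyne carbon that bears the formyl group, and N8-C2 forms between the acetylated nitrogen and the alkyne carbon that bears the methyl group. C4-N5 drops to a single bond, and C6-C2 goes from a triple to a double bond. The bond between the two nitrogen atoms stays in place. The product `CC(=O)[N:8]1[C:2](C)=[C:6](C=O)[CH2:4][N:5]1C` has no formal charges, and what is new in it is a five-membered ring that contains both nitrogen atoms and one carbon-carbon double bond. In that ring N8 bears the acetyl group, N5 the methyl group, C6 the formyl group and C2 the methyl group, while C4 is a ring methylene. The geometries come from B3LYP-D3(BJ)/def2-SVP; the barriers, electronic energies in the gas phase, count from the separated molecules. 10.4 kcal/mol at M06-2X/def2-TZVP, 10.0 kcal/mol at ωB97M-V/def2-TZVP: this step's barrier moves by -0.4 kcal/mol between the two. Of its class 54 steps are computed alike: for them that move has a median of -0.8 kcal/mol, and eight of ten lie between -1.3 kcal/mol and -0.4 kcal/mol: this step lies at the upper edge of that span. A next step of this class computed alike: its barrier at M06-2X/def2-TZVP plus the class's median, give or take 0.5 kcal/mol, is what to expect at ωB97M-V/def2-TZVP: it held in eight of ten or more of these steps. For this step too the sum came within the allowance: 9.6 kcal/mol, 0.4 kcal/mol from its barrier at ωB97M-V/def2-TZVP; without the median added the miss is 0.4 kcal/mol; this step is one of the 54 steps counted.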